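The ring to look at is the one in which the bonds change, and the reaction as drawn holds it: `O=S(=O)(c1ccccc1)[C:1]([CH:4]=[CH2:6])=[CH2:8].FC[CH:7]=[O:9]>>O=S(=O)(c1ccccc1)[C:1]1=[CH:4][CH2:6][C@@H:7](CF)[O:9][CH2:8]1`. At the saddle point the reacting atoms C1, C4, C6, C7, O9 and C8 form a ring of six atoms, and the shape is endo. As drawn, from left to right, this step is a hetero-Diels-Alder reaction of a diene with a heterodienophile.

What do the structures demand? C1 carries the phenylsulfonyl group and C7 carries the fluoromethyl group. C6-C7 forms, and C8-O9 forms. C7-O9 drops to a single bond, C6-C4 drops to a single bond, C1-C8 drops to a single bond, and C4-C1 rises to a double bond.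

A sceptic next asks where the structures come from. The saddle point and the minima on both sides were optimised at B3LYP-D3(BJ)/def2-SVP, and each of the other levels is a single point on those structures. How high is the barrier at each level, and by how much does each value differ from that of the geometry's own level? Energies are given in electronic energy at B3LYP-D3(BJ)/def2-SVP in the gas phase and a barrier is counted from the separated molecules, unless something else is named.

The step carries a barrier that comes to 11.4 kcal/mol above the separated molecules, in electronic energy at B3LYP-D3(BJ)/def2-SVP in the gas phase. What happens when the basis set alone is changed? That single point has a barrier that comes to 10.4 kcal/mol above the separated molecules, in electronic energy at B3LYP-D3(BJ)/6-31G(d)//B3LYP-D3(BJ)/def2-SVP in the gas phase. A change of functional on that basis set brings a barrier that comes to 13.2 kcal/mol above the separated molecules, in electronic energy at M06-2X/6-31G(d)//B3LYP-D3(BJ)/def2-SVP in the gas phase. A change of both functional and basis set brings a barrier that comes to 12.6 kcal/mol above the separated molecules, in electronic energy at PBE0-D3(BJ)/def2-TZVP//B3LYP-D3(BJ)/def2-SVP in the gas phase.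

How far apart do the two sides of the reaction lie? The step comes with a reaction energy of -33.4 kcal/mol between the separate, relaxed molecules of the two sides, in electronic energy at B3LYP-D3(BJ)/def2-SVP in the gas phase. The single point with the changed basis set has a reaction energy of -33.5 kcal/mol between the separate, relaxed molecules of the two sides, in electronic energy at B3LYP-D3(BJ)/6-31G(d)//B3LYP-D3(BJ)/def2-SVP in the gas phase. The next single point has a reaction energy of -39.9 kcal/mol between the separate, relaxed molecules of the two sides, in electronic energy at M06-2X/6-31G(d)//B3LYP-D3(BJ)/def2-SVP in the gas phase, and the remaining one has a reaction energy of -37.1 kcal/mol between the separate, relaxed molecules of the two sides, in electronic energy at PBE0-D3(BJ)/def2-TZVP//B3LYP-D3(BJ)/def2-SVP in the gas phase.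

One thing is left to pin down: the size of each shift in the barrier, taken in the same sequence. Going from B3LYP-D3(BJ)/def2-SVP to B3LYP-D3(BJ)/6-31G(d)//B3LYP-D3(BJ)/def2-SVP, in electronic energy in the gas phase, moves the barrier, counted from the separated molecules, by 1.0 kcal/mol: the two values count as about the same. Next, going from B3LYP-D3(BJ)/def2-SVP to M06-2X/6-31G(d)//B3LYP-D3(BJ)/def2-SVP, in electronic energy in the gas phase, raises the barrier, counted from the separated molecules, by 1.8 kcal/mol. Finally, going from B3LYP-D3(BJ)/def2-SVP to PBE0-D3(BJ)/def2-TZVP//B3LYP-D3(BJ)/def2-SVP, in electronic energy in the gas phase, raises the barrier, counted from the separated molecules, by 1.2 kcal/mol.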